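Drawn as `O/N=C(\C)c1c(c([c:3]c(C)c1)N(C[CH:2]=[CH2:6])C(=O)c1n[nH]nn1)O>>[nH]1nnc(C(=O)N2C[CH:2][CH2:6][c:3]3c(C)cc(/C(=N/O)C)c(c32)O)n1`, the reactant has its unpaired electron on ring carbon C3. One ring neighbour of C3 bears the methyl group; the other bears the amide nitrogen. That nitrogen carries the allyl group, whose inner alkene carbon is C2 and whose terminal methylene is C6, and also the carbonyl group attached to the tetrazole ring. The hydroxyl group sits on the next ring carbon, beside the carbon that bears the oxime group.

The drawing shows a closure of a six-membered ring by an aryl radical on an allyl group.

Which bonds have to change? C6-C3 forms, and C6-C2 drops to a single bond. No bond breaks as drawn, and in the product the unpaired electron stands on C2.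

What does the alkene look like before any of this? The allyl double bond appears with a C6-C2 separation of 1.32 Å in the path's first minimum.

How far apart are the two reacting carbons at the saddle point, and how much has the alkene stretched there? The computed structure shows C6-C3 at 2.33 Å in the transition state, beside C6-C2 measuring 1.35 Å at the saddle point.

And the two bonds in the new ring? The product shows C6-C3 measuring 1.51 Å at the product end, beside a C6-C2 length of 1.49 Å at the end of the path.

Now the energies. Here, the scale is gas-phase electronic energy, from the starting minimum. Both energies and geometries were computed with a neural network potential named OrbMol v2.

How high is the step? The calculation returns a 4.1 kcal/mol barrier. The path started from a single starting conformer.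

And where does the step come out, with the ring closed? The balance is a -39.3 kcal/mol reaction energy, between the two end minima. The potential approximates ωB97M-V/def2-TZVPD.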